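In `CC[c:9]1[n:1][n:5][n:4](C)[n:7]1>>CC[C:9]#[N+:7][N-:4]C.[N:1]#[N:5]`, an ethyl group sits on the ring carbon C9 and a methyl group on the ring nitrogen N4. The step drawn here, read from left to right, is a loss of dinitrogen from a 2-substituted tetrazole to a nitrile imine. The reactant is a five-membered ring of one carbon and four nitrogens, running C9, N1, N5, N4, N7 and back to C9. C9 and N4 both have N7 as a ring neighbour. Two ring bonds break, C9-N1 and N4-N5, and these cuts divide the ring into two fragments. One fragment is `[N:1]#[N:5]`, in which a triple bond joins N1 and N5 and neither atom bears a substituent. The other is the open chain `CC[C:9]#[N+:7][N-:4]C`: C9, bearing the ethyl group, has a triple bond to N7, which carries a formal positive charge, and N4, bearing the methyl group, carries a formal negative charge. Counted from the reactant at its lowest located minimum: electronic energies, gas phase, geometries from B3LYP-D3(BJ)/def2-SVP throughout. Between B3LYP/def2-SVP and B3LYP-D3(BJ)/def2-SVP this step's barrier moves by -0.2 kcal/mol: from 44.3 kcal/mol to 44.1 kcal/mol. Computed alike, 274 steps of its class show a median move of -0.1 kcal/mol; the middle eight tenths reach from -0.5 kcal/mol to +0.3 kcal/mol: this step lies inside that span. Little comes from the class's median move, -0.1 kcal/mol, so look to the allowance; take what B3LYP/def2-SVP gives for the barrier of a next step computed alike, add the class's median, and the result estimates the B3LYP-D3(BJ)/def2-SVP barrier within an allowance of 0.4 kcal/mol: eight of ten or more of the counted steps lay inside. Before anything is added, this step's two barriers stand 0.2 kcal/mol apart; with the median added the sum reads 44.2 kcal/mol and misses by 0.1 kcal/mol: within the allowance. This step belongs to the 274 steps counted.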